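`Br[C:5]#[N+:3][O-:8].O=C1C=C(F)C(=O)[CH:7]=[CH:1]1`

Five atoms make up the ring in which the bonds change: C5, N3 and O8 from one molecule, C7 and C1 from the other. One molecule is `Br[C:5]#[N+:3][O-:8]`, a short chain with bromine on C5, a triple bond from C5 to N3, and O8 on N3. As drawn, N3 carries a positive formal charge and O8 a negative one. The other molecule is `O=C1C=C(F)C(=O)[CH:7]=[CH:1]1`, a six-membered ring with two ketone carbonyls across from each other and two ring double bonds. One of these double bonds joins C7 and C1. Each of these two carbons carries one hydrogen and is bonded to a carbonyl carbon. The other ring double bond has fluorine on one carbon and hydrogen on the other. The fluorine-bearing carbon is bonded to the carbonyl carbon next to C7, and the hydrogen-bearing carbon to the carbonyl carbon next to C1. So neither reacting carbon carries the fluorine.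

In this one step, the carbon end of the chain meets C7 and its oxygen end meets C1: C5-C7 forms and O8-C1 forms. C5-N3 drops to a double bond, and C7-C1 drops to a single bond. The product is `O=C1C=C(F)C(=O)[C@H:7]2[C:5](Br)=[N:3][O:8][C@@H:1]12`, in which a new five-membered ring, running C7, C5, N3, O8, C1, is fused to the old six-membered ring at C7 and C1. Bromine stays on C5. C7 and C1 each keep their hydrogen and are drawn as stereocentres. Both carbonyls remain in the six-membered ring, one beside C7 and one beside C1. The fluorine stays on its carbon, and that carbon keeps its ring double bond. The formal charges are gone, and no atom leaves.

As drawn, this reaction is a 1,3-dipolar cycloaddition of a nitrile oxide to an alkene; a card of that class is counted over 54 such reactions that we have computed ourselves, each with a path that joins its two ends; all of them pair a nitrile oxide with a doubly activated cyclic alkene. A barrier counts from the separated molecules; all energies are electronic, at ωB97M-V/def2-TZVP//B3LYP-D3(BJ)/def2-SVP in the gas phase. From 5.1 kcal/mol to 12.6 kcal/mol run the middle eight tenths of the card's barriers; the median of all is 7.4 kcal/mol. How far such an estimate carries, the members show: left out in turn and given the median of the others, they are missed by 2.3 kcal/mol on the mean; for 56% of them the estimate lies within two kcal/mol. This reaction's own estimate, made without it, is 7.5 kcal/mol. Its calculated barrier is 7.3 kcal/mol. That lies inside the span of the card's middle eight tenths. The estimate is 0.2 kcal/mol too high; this miss is smaller than the card's mean error, 2.3 kcal/mol. At the saddle point, C5-C7: between 2.11 Å and 2.24 Å in eight of ten of the card's reactions, 2.16 Å by the card's estimate, 2.22 Å in the calculation; O8-C1: between 2.20 Å and 2.38 Å in eight of ten of the card's reactions, 2.29 Å by the card's estimate, 2.28 Å in the calculation. Judged by how far the bond changes have come, the transition state is early.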